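Notes to self on this step: `[N-:1]=[N+:6]=[O:5].CCC(=O)[C:8](C)=[CH2:7]>>CCC(=O)[C@@:8]1(C)[N:1]=[N:6][O:5][CH2:7]1`. The forecaster's first thought on these structures: the three-atom molecule should make a poor dipole, too stable to add readily. As drawn, from left to right, this step is a 1,3-dipolar cycloaddition of nitrous oxide to an alkene. Partner A is `[N-:1]=[N+:6]=[O:5]`, which bears N1, O5 and N6, and partner B is `[CH2:7]=[C:8](C)C(=O)CC`, which bears C7 and C8.

The drawing settles the bookkeeping. Two bonds form, O5-C7 and N1-C8, and a ring of five atoms closes through C7, C8, N1, N6 and O5. C7-C8 drops to a single bond, and so does O5-N6. C8 carries the methyl group and the carbonyl group, and C7 is the methylene end.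

On the height of the barrier, the forecaster reasoned that partner A would be sluggish at both ends, with a weakly nucleophilic terminal nitrogen and a weakly electrophilic oxygen, a polarity that is probably mistaken: in nitrous oxide the oxygen is usually the nucleophilic end and the terminal nitrogen the electrophilic one. The carbonyl group on C8 should help by lowering the alkene orbitals. The methyl group on C8 would release electrons and should cancel part of that help. The forecaster concluded that the barrier would sit where these effects balance.

On the lengths, the forecaster reasoned that N1-C8 should be the shorter new bond at the saddle point. Terminal N1 was thought to carry the biggest coefficient of the filled orbital of partner A (probably a mistake, as in the usual picture that coefficient lies on the oxygen), and C8 should cope best with developing charge and radical character. O5-C7 should stay the longer of the two. The forecaster judged that both new bonds would still be long against their final single-bond lengths, and it concluded that the saddle would be central.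

Now the calculation. The reacting atoms at the saddle point form a ring of five atoms, and the geometry is s-cis, the carbonyl oxygen lying on the same side of its bond to C8 as the double bond C7-C8. The optimised structure has N1-C8 measuring 2.08 Å at the transition state. The forecast of 2.10 Å for N1-C8 turned out 0.02 Å too long, which counts as a hit. The bond at the oxygen end comes in with O5-C7 measuring 1.99 Å. Concerning that oxygen end, the forecast of 2.35 Å for O5-C7 turned out 0.36 Å too long. The closed ring carries N1-C8 measuring 1.48 Å at the product end of the path and O5-C7 measuring 1.44 Å.

The bond orders are of Wiberg's kind, in the IAO basis and the charges are IAO charges, at B3LYP-D3(BJ)/def2-SVP. The two new bonds compare directly: the bond order of O5-C7 at the transition state, 0.39, and that of N1-C8, 0.38, are about the same. In the bonds of the partners the saddle point keeps a bond order of 1.38 for O5-N6 at the transition state, a bond order of 1.42 for C7-C8 and a bond order of 2.11 for N1-N6. In terms of progress, O5-C7 stands at 42% of its change in bond order, and N1-C8 stands at 40% of its change in bond order. On average the two forming bonds stand at 41% of their change in bond order. The blind forecast that the transition state would be central holds: the transition state is central. The path runs in one stage.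

Energies next. Unless something else is named, an energy here is an electronic energy at ωB97M-V/def2-TZVP on geometries from B3LYP-D3(BJ)/def2-SVP in the gas phase and a barrier is counted from the complex of the two partners. Partner A has the HOMO of partner A at -9.4 eV at B3LYP-D3(BJ)/def2-SVP and the LUMO of partner A at -0.5 eV at B3LYP-D3(BJ)/def2-SVP. Partner B has the HOMO of partner B at -6.8 eV at B3LYP-D3(BJ)/def2-SVP and the LUMO of partner B at -1.5 eV at B3LYP-D3(BJ)/def2-SVP. Across the two partners, the gap from the HOMO of partner A to the LUMO of partner B at B3LYP-D3(BJ)/def2-SVP, 7.9 eV, is larger than the gap from the HOMO of partner B to the LUMO of partner A at B3LYP-D3(BJ)/def2-SVP, 6.3 eV.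

Now the budget of the saddle point. The 34.3 kcal/mol of electronic energy to distort partner A, the 9.8 kcal/mol of electronic energy to distort partner B and the electronic interaction energy of -20.4 kcal/mol between them add up to the barrier of 23.7 kcal/mol in electronic energy above the separated molecules at B3LYP-D3(BJ)/def2-SVP in the gas phase. From the other reference point the calculation has a 27.1 kcal/mol barrier at B3LYP-D3(BJ)/def2-SVP in the gas phase, in electronic energy, above the complex of the two partners. One caution: in a basis of this size each partner borrows the other's basis functions once the two are close, which lowers the complex and the transition state by a few kcal/mol against the separated molecules (basis-set superposition). Split by partner, the electronic distortion energy of partner B at B3LYP-D3(BJ)/def2-SVP in the gas phase, 9.8 kcal/mol, is smaller than that of partner A, 34.3 kcal/mol. Two continuum checks belong in these notes. The barrier, counted from the separated molecules, moves by 1.0 kcal/mol on the way from the gas phase into the SMD (solvation model based on density) continuum model of acetonitrile, at B3LYP-D3(BJ)/def2-SVP, in electronic energy: the two values count as about the same. The barrier, counted from the separated molecules, moves by 0.6 kcal/mol on the way from the gas phase into the SMD (solvation model based on density) continuum model of toluene, at B3LYP-D3(BJ)/def2-SVP, in electronic energy: the two values count as about the same. For the step as a whole, the calculation gives a -7.8 kcal/mol reaction energy at ωB97M-V/def2-TZVP//B3LYP-D3(BJ)/def2-SVP in the gas phase, in electronic energy, between the minima at the two ends of the path.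

Last comes the height itself. The computed saddle point stands at a 30.8 kcal/mol barrier at ωB97M-V/def2-TZVP//B3LYP-D3(BJ)/def2-SVP in the gas phase, in electronic energy, above the complex of the two partners. The blind forecast of 27.0 kcal/mol for the barrier in electronic energy above the complex of the two partners at ωB97M-V/def2-TZVP//B3LYP-D3(BJ)/def2-SVP in the gas phase turned out 3.8 kcal/mol too low.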